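Take the step as drawn, `c1csc([C:4]#[N+:3][O-:1])c1.C/[CH:9]=[CH:5]/[N+](=O)[O-]>>C[C@H:9]1[O:1][N:3]=[C:4](c2cccs2)[C@@H:5]1[N+](=O)[O-]`: C4-C5 and O1-C9 are the two new bonds you have to make. C5-C9 drops to a single bond, and C4-N3 is drawn triple on the left and double on the right. O1, N3, C4, C5 and C9 end up in a ring of five atoms, with the thiophene ring on C4, the nitro group on C5 and the methyl group on C9.

As drawn, from left to right, this step is a 1,3-dipolar cycloaddition of a nitrile oxide to an alkene.

So how high is the barrier of this step? And what do you mean when you say "the barrier"? You have one saddle point and several numbers, each of them correct. Which kind of energy do you quote, and where do you start the count?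

Fix the convention now: unless the sentence names something else, read every energy as electronic energy at ωB97M-V/def2-TZVP on geometries from B3LYP-D3(BJ)/def2-SVP in the gas phase and every barrier as measured from the separated molecules. Your first number is a barrier that comes to 9.1 kcal/mol in electronic energy above the separated molecules at ωB97M-V/def2-TZVP//B3LYP-D3(BJ)/def2-SVP in the gas phase.

Now walk along the kinds of energy. Zero-point energy is the vibrational energy that a molecule keeps even in its lowest state. Put it in and you reach a barrier that comes to 10.0 kcal/mol in electronic energy with zero-point energy above the separated molecules at ωB97M-V/def2-TZVP//B3LYP-D3(BJ)/def2-SVP in the gas phase. Next comes enthalpy, with a barrier that comes to 9.5 kcal/mol in enthalpy above the separated molecules at ωB97M-V/def2-TZVP//B3LYP-D3(BJ)/def2-SVP in the gas phase. What about free energy? The plain harmonic treatment gives a barrier that comes to 23.0 kcal/mol in free energy (harmonic, 1 atm) above the separated molecules at ωB97M-V/def2-TZVP//B3LYP-D3(BJ)/def2-SVP in the gas phase. Treat the low modes after Grimme and you have a barrier that comes to 23.9 kcal/mol in free energy (low modes after Grimme, 1 atm) above the separated molecules at ωB97M-V/def2-TZVP//B3LYP-D3(BJ)/def2-SVP in the gas phase. And the standard state? The harmonic treatment at the molar state gives a barrier that comes to 21.1 kcal/mol in free energy (harmonic, 1 M) above the separated molecules at ωB97M-V/def2-TZVP//B3LYP-D3(BJ)/def2-SVP in the gas phase. The Grimme treatment at the molar state gives a barrier that comes to 22.0 kcal/mol in free energy (low modes after Grimme, 1 M) above the separated molecules at ωB97M-V/def2-TZVP//B3LYP-D3(BJ)/def2-SVP in the gas phase.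

Every one of these numbers belongs to the same saddle point, and so far every count has started from the separated molecules. From where else can you count? The two partners also form a complex, and that minimum at the reactant end of the path is a zero of its own. Start there and you meet a barrier that comes to 16.9 kcal/mol in electronic energy above the complex of the two partners at ωB97M-V/def2-TZVP//B3LYP-D3(BJ)/def2-SVP in the gas phase. In free energy you meet a barrier that comes to 18.4 kcal/mol in free energy (low modes after Grimme, 1 atm) above the complex of the two partners at ωB97M-V/def2-TZVP//B3LYP-D3(BJ)/def2-SVP in the gas phase.

How far apart do the two zeros lie? Counted from the complex of the two partners the barrier in electronic energy at B3LYP-D3(BJ)/def2-SVP in the gas phase is 10.9 kcal/mol higher than counted from the separated molecules. The depth of the complex is no sharp number here: in a double-zeta basis close partners borrow each other's basis functions, and that lowers both the complex and the transition state by a few kcal/mol against the separated molecules.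

Where does the step lead? The step has a reaction energy of -41.1 kcal/mol in electronic energy between the minima at the two ends of the path at ωB97M-V/def2-TZVP//B3LYP-D3(BJ)/def2-SVP in the gas phase. It also has a reaction energy of -31.8 kcal/mol in electronic energy between the minima at the two ends of the path at B3LYP-D3(BJ)/def2-SVP in the gas phase.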